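Which bonds have to be broken and made, and between which labelled atoms, in `c1coc([C@H:3]2[C@H:5]3[CH:1]=[CH:2][C@H:9]([CH:8]=[CH:7]3)[CH2:4]2)n1>>[cH:2]1[cH:1][cH:5][cH:7][cH:8][cH:9]1.c1coc([CH:3]=[CH2:4])n1`?

As drawn, from left to right, this step is a retro-Diels-Alder loss of an alkene from a bicyclooctadiene to an arene.

C5-C3 and C9-C4 have to break, and the bonds to be made are new double bonds on links already drawn in the reactant, with no link between atoms that were unbonded there. The reactant is a bicyclic carbon frame with an oxazole ring as its one substituent. C5 and C9 are the two bridgeheads, and each bears one hydrogen. Three two-carbon bridges join them. In the first, C1 stands on C5, C2 stands on C9, and C1-C2 is a double bond. In the second, C7 stands on C5, C8 stands on C9, and C8-C7 is a double bond. In the third, C3 stands on C5, C4 stands on C9, and C4-C3 is a single bond. C1, C2, C7 and C8 each bear one hydrogen. C3 bears one hydrogen and the oxazole ring, attached through the ring carbon that lies between oxygen and nitrogen. C4 is a methylene carbon with two hydrogens. The atoms of the oxazole ring carry no labels, and none of its bonds changes. Every hydrogen stays on its carbon.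

The two breaking bonds are the links of the third bridge to the bridgeheads. The six-membered ring of C5, C1, C2, C9, C8 and C7 remains, and in it C5-C1, C5-C7, C2-C9 and C9-C8 gain double-bond character. C1-C2 and C8-C7 stand as drawn double bonds in the reactant and as ring bonds of benzene in the product. C4-C3 rises to a double bond. The new ring is benzene, with one hydrogen on each of its six carbons, and the second product is a vinyl oxazole, in which C3 bears one hydrogen and the oxazole ring and C4 is a terminal methylene end.

Both barriers count from the reactant at its lowest located minimum, at B3LYP-D3(BJ)/def2-SVP, with geometries and harmonic frequencies of that level, as an ideal gas at 298.15 K and 1 atm; in this class one molecule passes through the saddle point.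

From electronic to Gibbs free energy a barrier adds three changes: zero-point energy, thermal enthalpy, and entropy times minus the temperature.

A correction of -2.5 kcal/mol leads from 23.2 kcal/mol in electronic energy to 20.7 kcal/mol in free energy.

By itself the entropy term is -0.5 kcal/mol: on one molecule's way to the saddle point, translation and nearly all rotation stay as they were.

Over 113 counted reactions of the class: a median of -3.0 kcal/mol, -3.4 kcal/mol to -2.7 kcal/mol for four in five; here it lies over that range.

What to try on a further reaction of the class: take off 3.0 kcal/mol, allow a margin of 0.4 kcal/mol; at least four cases in five stayed inside that.

Here: 20.2 kcal/mol with the median correction, 20.7 kcal/mol by the calculation: 0.5 kcal/mol apart, outside the margin.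

How often such an estimate holds was counted on some computed cases of the class; for further cases it may hold less often.

This step's electronic barrier is better taken from ωB97M-V/def2-TZVP, which on the same geometries gives 31.7 kcal/mol.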